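`C[C:9](C)=[N+:7]=[N-:1].C1CC[C:4](=[S:2])CC1`

The bonds in question are C9-S2 and N1-C4, absent on the left, and C9-N7 and S2-C4, double on the left: `C[C:9](C)=[N+:7]=[N-:1].C1CC[C:4](=[S:2])CC1>>C[C:9]1(C)[N:7]=[N:1][C:4]2(CCCCC2)[S:2]1`. The step drawn here, read from left to right, is a 1,3-dipolar cycloaddition of a diazo compound to a thiocarbonyl group.

Two molecules stand on the left. In the diazo compound `C[C:9](C)=[N+:7]=[N-:1]`, C9 carries two methyl groups and a double bond to N7; N7 carries the formal positive charge and a double bond to N1; and N1, the terminal atom, carries the formal negative charge. In cyclohexanethione, `[S:2]=[C:4]1CCCCC1`, C4 is a member of a six-membered carbon ring, and its double bond goes to the terminal sulfur atom S2. One molecule stands on the right, `C[C:9]1(C)[N:7]=[N:1][C:4]2(CCCCC2)[S:2]1`, and it holds every atom of the two on the left. C9-S2 forms. N1-C4 forms, and this new bond closes a five-membered ring of C9, N7, N1, C4 and S2. C9-N7 drops to a single bond. S2-C4 drops to a single bond. In the product, N7 and N1 carry no formal charge. C9 is a ring carbon bearing two methyl groups, and C4 is the spiro atom shared by the new ring and the six-membered carbon ring.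

Each reaction energy is taken between the separate, relaxed molecules of the two sides; electronic energies in the gas phase are used throughout; one set of geometries, optimised at B3LYP-D3(BJ)/def2-SVP, serves both levels. This step's reaction energy is -35.5 kcal/mol at B3LYP-D3(BJ)/def2-SVP and -41.6 kcal/mol at ωB97M-V/def2-TZVP; the shift is -6.1 kcal/mol. In this class, with 71 steps counted, the median shift is -5.2 kcal/mol, with eight of ten between -6.2 kcal/mol and -4.2 kcal/mol; among those counted, this step lies inside that span. On a further step of the class, the estimate of the reaction energy at ωB97M-V/def2-TZVP is the value at B3LYP-D3(BJ)/def2-SVP less 5.2 kcal/mol, usually to within 1.0 kcal/mol (how far that span reaches from its median); it is the shift's spread that the margin measures: how near either level comes to the true value is another matter. Applied to this step, the rule turns -35.5 kcal/mol into -40.7 kcal/mol (less 5.2 kcal/mol); the calculation at ωB97M-V/def2-TZVP has -41.6 kcal/mol, 0.9 kcal/mol away, inside the margin.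

How often such an estimate holds was counted on some computed cases of the class; for further cases it may hold less often.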